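`COC[C:8](=[CH2:9])[CH2:1][Se@:2](C)=[O:4]`

Five atoms form the ring in which the bonds change at the transition state: C1, Se2, O4, C9 and C8. They belong to one molecule, and the reaction as drawn is `COC[C:8](=[CH2:9])[CH2:1][Se@:2](C)=[O:4]>>COC[C:8]([CH2:9][O:4][Se:2]C)=[CH2:1]`. The step drawn here, read from left to right, is a [2,3]-sigmatropic rearrangement of an allylic sulfoxide or selenoxide (the Mislow-Evans type).

In the reactant `[CH2:9]=[C:8](COC)[CH2:1][Se@:2](C)=[O:4]`, C1 is a methylene carbon bonded to Se2 and to C8. Se2 also carries a methyl group and is doubly bonded to O4. C8 carries the methoxymethyl group and is doubly bonded to the methylene end C9. O4 and C9 are the two of these atoms with no bond between them.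

In the product `[CH2:1]=[C:8](COC)[CH2:9][O:4][Se:2]C`, O4 stands between Se2 and C9, and C1 is the methylene end of the double bond to C8. Selenium keeps its methyl group and C8 keeps the methoxymethyl group. Read along the chain C1, C8, C9, the double bond stands between C8 and C9 on the left of the arrow and between C8 and C1 on the right. Across the drawn change, O4 stays bonded to Se2 and takes C9 as a second neighbour, while C1 keeps C8 and parts from Se2.

One bond forms and one breaks: C9-O4 is the new bond, and C1-Se2 breaks. C8-C1 rises to a double bond, C9-C8 drops to a single bond, and Se2-O4 drops to a single bond.

The path can now be followed from the reactant end. The path runs in one stage. For its energies, unless something else is named, an energy here is an electronic energy at B3LYP-D3(BJ)/def2-SVP in the gas phase and a barrier is counted from the minimum at the reactant end of the path. For its bonds, the bond orders are of Wiberg's kind, in the IAO basis.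

What lengths and orders do C9-O4 and C1-Se2 have at a point on the climb? The point at 25% of the stretch of the path in which the bonds change has an electronic energy at B3LYP-D3(BJ)/def2-SVP in the gas phase of 8.3 kcal/mol above the minimum at the reactant end of the path, with 2.34 Å for C9-O4 (bond order 0.17), 2.32 Å for C1-Se2 (0.59).

Where on the path does the transition state lie? 45% of the stretch of the path in which the bonds change lies before the transition state. The two forming and breaking bonds have made 42% of their change in bond order at the transition state, on average: by that measure (under 40% early, over 60% late) it is central; where it lies on the way, in per cent of the stretch, is another measure. At the saddle point, the atoms to look at are again C9 and O4, and C1 and Se2: the point at 45% of the stretch of the path in which the bonds change has an electronic energy at B3LYP-D3(BJ)/def2-SVP in the gas phase of 11.2 kcal/mol above the minimum at the reactant end of the path, with 2.07 Å for C9-O4 (bond order 0.36), 2.51 Å for C1-Se2 (0.41).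

How high is this transition state? The calculation gives a barrier that comes to 11.2 kcal/mol above the minimum at the reactant end of the path, in electronic energy at B3LYP-D3(BJ)/def2-SVP in the gas phase. Beside it stands a barrier that comes to 19.3 kcal/mol above the minimum at the reactant end of the path, in electronic energy at ωB97M-V/def2-TZVP//B3LYP-D3(BJ)/def2-SVP in the gas phase.

What has become of C9-O4 and C1-Se2 once the path has passed the saddle point? The point at 98% of the stretch of the path in which the bonds change has an electronic energy at B3LYP-D3(BJ)/def2-SVP in the gas phase of 6.1 kcal/mol below the minimum at the reactant end of the path, with 1.46 Å for C9-O4 (bond order 0.92), 2.98 Å for C1-Se2 (0.04). The point at 98% of that stretch is not the path's end: its energy stands 9.3 kcal/mol above the minimum at the product end of the path. The step has a -15.4 kcal/mol reaction energy between the minima at the two ends of the path, in electronic energy at B3LYP-D3(BJ)/def2-SVP in the gas phase.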